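The bonds that have to be made, and those that change order, carry the atom labels of `CC(C)(C)[C:5]([CH:6]=[CH2:3])=[CH2:9].N#C[C:1]#[C:4]C#N>>CC(C)(C)[C:5]1=[CH:6][CH2:3][C:1](C#N)=[C:4](C#N)[CH2:9]1`. The step drawn here, read from left to right, is a Diels-Alder reaction with an alkyne as the dienophile. The diene is `[CH2:3]=[CH:6][C:5](=[CH2:9])C(C)(C)C`, a four-carbon chain C3, C6, C5, C9 with double bonds at C3-C6 and C5-C9 and a single bond at C6-C5. Its two termini are methylene ends: C3 and C9 each bear two hydrogens. The inner atoms differ, with C6 bearing one hydrogen and C5 bearing a tert-butyl group. The dienophile is `N#C[C:1]#[C:4]C#N`, whose triple bond C1-C4 carries one cyano group at each carbon. Those two ends are alike as drawn, so the pairing of ends gives a single constitution of product. C3-C1 forms and C9-C4 forms: these are the two new bonds, and each joins a methylene end of the diene to an alkyne carbon. C3-C6 drops to a single bond. C5-C9 drops to a single bond. C6-C5 rises to a double bond. C1-C4 drops to a double bond. No bond breaks outright, and no hydrogen moves between atoms. At the saddle point the reacting atoms form a ring of six atoms. The product `CC(C)(C)[C:5]1=[CH:6][CH2:3][C:1](C#N)=[C:4](C#N)[CH2:9]1` is a six-membered carbocycle: C3 and C9 are now ring methylene groups, C5 keeps the tert-butyl group on its ring double bond to C6, and C1 and C4 each keep a cyano group on theirs. Gas phase, electronic energies, barriers from the separated molecules; the geometries come from B3LYP-D3(BJ)/def2-SVP. At M06-2X/def2-TZVP this step's barrier is 11.5 kcal/mol, at ωB97M-V/def2-TZVP 11.7 kcal/mol: a move by +0.2 kcal/mol. In its class, 78 steps computed alike, the same change comes to +0.1 kcal/mol in the median and to between -0.5 kcal/mol and +0.7 kcal/mol in eight of ten: this step lies inside that span. The class's median move, +0.1 kcal/mol, is small: what counts on a next step of this class computed alike is the allowance: the barrier at M06-2X/def2-TZVP with the median added came within 0.6 kcal/mol of the barrier at ωB97M-V/def2-TZVP in eight of ten or more of these steps. For this step too the sum came within the allowance: 11.6 kcal/mol, 0.1 kcal/mol from its barrier at ωB97M-V/def2-TZVP; without the median added the miss is 0.2 kcal/mol; this step is itself among the 78 steps counted.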